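I start with what is drawn. The bromo reaction is `Br[C:6]([CH:9]=[CH2:2])=[CH2:4].Clc1ccccc1[CH:3]=[O:1]>>Clc1ccccc1[C@H:3]1[CH2:2][CH:9]=[C:6](Br)[CH2:4][O:1]1`. The methylsulfonyl reaction is `CS(=O)(=O)[C:6]([CH:9]=[CH2:2])=[CH2:4].Clc1ccccc1[CH:3]=[O:1]>>CS(=O)(=O)[C:6]1=[CH:9][CH2:2][C@@H:3](c2ccccc2Cl)[O:1][CH2:4]1`. The aldehyde `[O:1]=[CH:3]c1ccccc1Cl` is the same in both. In one member a bromine atom sits on C6. In the other a methylsulfonyl group sits on C6. That is the one change. C6 forms no new bond, but it stands next to C4, and C4 is a reacting end of the diene. C9 stands between C6 and C2. Two bonds form: C2-C3 and C4-O1. C9-C6 rises to a double bond. C2-C9 drops to a single bond. C6-C4 drops to a single bond. C3-O1 drops to a single bond.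

What would the group do? The forecaster reasoned that the carbonyl would depend on how much electron density the diene could push into it. The forecaster thought bromine would pull density inductively and give some back through its lone pairs. The forecaster expected the methylsulfonyl group to drain the diene and give nothing back. Such a mismatch should raise the barrier noticeably. The forecaster expected the bromo member to have the lower barrier, and it guessed a clear gap in that direction.

One convention before any energy: unless something else is named, barriers are counted from the separated molecules and given in electronic energy, in the gas phase, at ωB97M-V/def2-TZVP//B3LYP-D3(BJ)/def2-SVP. The blind forecast that the bromo member would have the lower barrier does not hold: the barrier in electronic energy above the separated molecules at ωB97M-V/def2-TZVP//B3LYP-D3(BJ)/def2-SVP in the gas phase for the bromo member, 23.9 kcal/mol, is higher than that for the methylsulfonyl member, 17.8 kcal/mol. On the size of the gap, the blind forecast of 2.5 kcal/mol for the gap by which the bromo member would lie below the other, both barriers taken in electronic energy above the separated molecules at ωB97M-V/def2-TZVP//B3LYP-D3(BJ)/def2-SVP in the gas phase, came out 8.6 kcal/mol too large. In the calculation, the barrier in electronic energy above the separated molecules at ωB97M-V/def2-TZVP//B3LYP-D3(BJ)/def2-SVP in the gas phase of the methylsulfonyl member lies 6.1 kcal/mol below that of the bromo member.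

Now I look at each transition state. The bond orders are of Wiberg's kind, in the IAO basis, at B3LYP-D3(BJ)/def2-SVP. C4 is the carbon next to C6. I look at C4-O1 now. C4-O1 at the transition state of the methylsulfonyl member, 1.84 Å, is shorter than that bond at the transition state of the bromo member, 1.94 Å. The share of its change in bond order that C4-O1 has made at the transition state of the bromo member, 44%, is smaller than that at the transition state of the methylsulfonyl member, 51%.

Then I go to the other end of the diene, to C2-C3. C2-C3 at the transition state of the bromo member, 2.10 Å, is shorter than that bond at the transition state of the methylsulfonyl member, 2.20 Å. The share of its change in bond order that C2-C3 has made at the transition state of the methylsulfonyl member, 38%, is smaller than that at the transition state of the bromo member, 44%.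

Within one member, the bromo one, I can compare the pair. C2-C3 and C4-O1 are about equally far along at the transition state of the bromo member. Next I place both saddle points on their paths. The transition state is central in both members.

Where does each step end? The reaction energy in electronic energy between the separate, relaxed molecules of the two sides at ωB97M-V/def2-TZVP//B3LYP-D3(BJ)/def2-SVP in the gas phase for the methylsulfonyl member, -29.5 kcal/mol, is lower than that for the bromo member, -27.6 kcal/mol.

I want one more pair of barriers, from the method that built the geometries. The barrier in electronic energy above the separated molecules at B3LYP-D3(BJ)/def2-SVP in the gas phase for the bromo member, 18.2 kcal/mol, is higher than that for the methylsulfonyl member, 10.8 kcal/mol.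

And the C2-C3 distance at the transition state, set beside the barrier?

In this pair the lower barrier in electronic energy above the separated molecules at ωB97M-V/def2-TZVP//B3LYP-D3(BJ)/def2-SVP in the gas phase goes with the longer C2-C3 distance at the transition state.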